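Here is what we have to make and break: `Fc1ccccc1C[C:6]#[CH:9].C[S:5][OH:7]>>C[S@:5]([C:6](Cc1ccccc1F)=[CH2:9])=[O:7]`. C9-H7 and C6-S5 are the new bonds, and O7-H7 breaks. Let us read the partners. In `[CH:9]#[C:6]Cc1ccccc1F`, C9 is the terminal carbon of the alkyne and C6 carries the methylene link to the fluorinated ring. In `C[S:5][OH:7]`, H7 is bonded to O7, and S5 is bonded to O7 and to a methyl group. In `[CH2:9]=[C:6](Cc1ccccc1F)[S@@:5](C)=[O:7]`, S5 carries C6, the methyl group and O7, and C9 carries the former H7. The step drawn here, read from left to right, is a syn addition of a sulfenic acid to an alkyne over five centres, giving the vinyl sulfoxide.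

We optimise the saddle point and the minima on both sides at B3LYP-D3(BJ)/def2-SVP, and every other level is a single point on those geometries. How high is the barrier for this step? How far does that number differ from one level to the next?

For the energies, read every energy as electronic energy at B3LYP-D3(BJ)/def2-SVP in the gas phase unless the sentence names something else, and every barrier as measured from the complex of the two partners. At the geometry's own level, the calculation arrives at a barrier of 16.1 kcal/mol at B3LYP-D3(BJ)/def2-SVP in the gas phase, in electronic energy, above the complex of the two partners. We take the other levels one functional after another. The opening single point brings a barrier of 17.6 kcal/mol at B3LYP/6-31G(d)//B3LYP-D3(BJ)/def2-SVP in the gas phase, in electronic energy, above the complex of the two partners. Its neighbour on the same basis set carries a barrier of 15.8 kcal/mol at B3LYP-D3(BJ)/6-31G(d)//B3LYP-D3(BJ)/def2-SVP in the gas phase, in electronic energy, above the complex of the two partners. A new functional enters with a barrier of 21.7 kcal/mol at M06-2X/6-311+G(d,p)//B3LYP-D3(BJ)/def2-SVP in the gas phase, in electronic energy, above the complex of the two partners. That functional on a second basis set has a barrier of 19.4 kcal/mol at M06-2X/def2-TZVP//B3LYP-D3(BJ)/def2-SVP in the gas phase, in electronic energy, above the complex of the two partners. The final functional on our board brings a barrier of 18.4 kcal/mol at ωB97X-D/def2-TZVP//B3LYP-D3(BJ)/def2-SVP in the gas phase, in electronic energy, above the complex of the two partners.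

Now the other end of the path, in the same order of levels. The geometry's own level assigns the step a reaction energy of -18.1 kcal/mol at B3LYP-D3(BJ)/def2-SVP in the gas phase, in electronic energy, between the minima at the two ends of the path. The opening single point brings a reaction energy of -20.6 kcal/mol at B3LYP/6-31G(d)//B3LYP-D3(BJ)/def2-SVP in the gas phase, in electronic energy, between the minima at the two ends of the path. Its neighbour on the same basis set carries a reaction energy of -23.8 kcal/mol at B3LYP-D3(BJ)/6-31G(d)//B3LYP-D3(BJ)/def2-SVP in the gas phase, in electronic energy, between the minima at the two ends of the path. The next functional enters with a reaction energy of -15.1 kcal/mol at M06-2X/6-311+G(d,p)//B3LYP-D3(BJ)/def2-SVP in the gas phase, in electronic energy, between the minima at the two ends of the path. On its second basis set we read a reaction energy of -22.9 kcal/mol at M06-2X/def2-TZVP//B3LYP-D3(BJ)/def2-SVP in the gas phase, in electronic energy, between the minima at the two ends of the path. The final functional brings a reaction energy of -27.3 kcal/mol at ωB97X-D/def2-TZVP//B3LYP-D3(BJ)/def2-SVP in the gas phase, in electronic energy, between the minima at the two ends of the path.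

Let us return to the barrier and write each shift against the geometry's own level, keeping that order. For the opening single point, from B3LYP-D3(BJ)/def2-SVP to B3LYP/6-31G(d)//B3LYP-D3(BJ)/def2-SVP the barrier, counted from the complex of the two partners, rises by 1.5 kcal/mol; both barriers are in electronic energy in the gas phase. For its neighbour on the same basis set, from B3LYP-D3(BJ)/def2-SVP to B3LYP-D3(BJ)/6-31G(d)//B3LYP-D3(BJ)/def2-SVP the barrier, counted from the complex of the two partners, moves by 0.3 kcal/mol, which counts as about the same; both barriers are in electronic energy in the gas phase. Turning to the next functional, from B3LYP-D3(BJ)/def2-SVP to M06-2X/6-311+G(d,p)//B3LYP-D3(BJ)/def2-SVP the barrier, counted from the complex of the two partners, rises by 5.6 kcal/mol; both barriers are in electronic energy in the gas phase. On the second basis set of that functional, from B3LYP-D3(BJ)/def2-SVP to M06-2X/def2-TZVP//B3LYP-D3(BJ)/def2-SVP the barrier, counted from the complex of the two partners, rises by 3.3 kcal/mol; both barriers are in electronic energy in the gas phase. And for the final functional on our board, from B3LYP-D3(BJ)/def2-SVP to ωB97X-D/def2-TZVP//B3LYP-D3(BJ)/def2-SVP the barrier, counted from the complex of the two partners, rises by 2.3 kcal/mol; both barriers are in electronic energy in the gas phase.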